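`C[N:1]=[N+:4]=[N-:2].COB(OC)[C:3]#[CH:8]`

What happens to the barrier of this azide addition when the methyl group on N1 is replaced by a methylsulfonyl group?

Begin with what the drawing shows. The methyl member is `C[N:1]=[N+:4]=[N-:2].COB(OC)[C:3]#[CH:8]>>COB(OC)[c:3]1[n:2][n:4][n:1](C)[cH:8]1`. In the azide `C[N:1]=[N+:4]=[N-:2]`, the methyl group sits on N1 at one end of the nitrogen chain, N4 stands in the middle and N2 is the bare end. In the alkyne `COB(OC)[C:3]#[CH:8]`, C3 carries the boron with its two methoxy groups and C8 carries a hydrogen. Two bonds form, N1-C8 and N2-C3, and the product `COB(OC)[c:3]1[cH:8][n:1](C)[n:4][n:2]1` holds a five-membered ring. The second member starts from `CS(=O)(=O)[N:1]=[N+:4]=[N-:2]` and the same alkyne. The sulfur of the methylsulfonyl group stands directly on N1. The change therefore sits on an atom that gains a bond, and everything else in the two drawings is identical.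

What might one expect from these structures? The forecaster reasoned that the methylsulfonyl group would withdraw electron density from the azide. It expected N1 to become more electrophilic toward C8, which it mistakenly pictured as the electron-rich end of the alkyne (the π-accepting boron on C3 makes C8 the electron-poorer end). It thought the bending of the azide would cost less with that group in place. It assumed that a methyl group would do nothing to ease that bending. The forecaster concluded that the methylsulfonyl member would have the lower barrier, and it guessed the size of that gap.

What follows is electronic energy at ωB97M-V/def2-TZVP on geometries from B3LYP-D3(BJ)/def2-SVP in the gas phase, with each barrier counted from the complex of the two partners, wherever nothing else is named. On the order of the two members, the blind forecast that the methylsulfonyl member would have the lower barrier does not hold: the barrier in electronic energy above the complex of the two partners at ωB97M-V/def2-TZVP//B3LYP-D3(BJ)/def2-SVP in the gas phase for the methylsulfonyl member, 23.5 kcal/mol, is higher than that for the methyl member, 22.1 kcal/mol. The blind forecast of 3.5 kcal/mol for the gap by which the methylsulfonyl member would lie below the other, both barriers taken in electronic energy above the complex of the two partners at ωB97M-V/def2-TZVP//B3LYP-D3(BJ)/def2-SVP in the gas phase, came out 4.9 kcal/mol too large. In the calculation, read from one member to the other, the barrier in electronic energy above the complex of the two partners at ωB97M-V/def2-TZVP//B3LYP-D3(BJ)/def2-SVP in the gas phase of the methylsulfonyl member lies 1.4 kcal/mol above that of the methyl member.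

Now look at the two transition states in turn. By bond order is meant the Wiberg bond order in the IAO basis, by charge the IAO charge, at B3LYP-D3(BJ)/def2-SVP. The transition state is early in both members. The new group stands on N1. The bond to ask about next is the one that N1 forms, N1-C8. The two members are about the same in the N1-C8 distance, the charge on C8 and the charge on C3, all at the transition state. The partner bond at the other end of the azide is N2-C3. Here the optimised structures differ: N2-C3 at the transition state of the methyl member, 2.33 Å, is longer than that bond at the transition state of the methylsulfonyl member, 2.25 Å. Within the methyl member, N1-C8 at the transition state of the methyl member, 2.05 Å, is shorter than N2-C3, 2.33 Å. Within the methylsulfonyl member, N1-C8 at the transition state of the methylsulfonyl member, 2.08 Å, is shorter than N2-C3, 2.25 Å. Measured by how far each bond has come, N1-C8 and N2-C3 are about equally far along at the transition state of the methylsulfonyl member.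

The charges on the two nitrogens that take new bonds come next. On N1, the charge on N1 at the transition state of the methylsulfonyl member, -0.44 e, is more negative than that at the transition state of the methyl member, -0.17 e. On N2, the charge on N2 at the transition state of the methyl member, -0.16 e, is more negative than that at the transition state of the methylsulfonyl member, -0.10 e. At the end of the path, with the ring closed, the reaction energy in electronic energy between the minima at the two ends of the path at ωB97M-V/def2-TZVP//B3LYP-D3(BJ)/def2-SVP in the gas phase for the methylsulfonyl member, -57.5 kcal/mol, is higher than that for the methyl member, -67.9 kcal/mol.

Does the N2-C3 distance at the transition state go along with the barrier in this pair?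

In this pair the lower barrier in electronic energy above the complex of the two partners at ωB97M-V/def2-TZVP//B3LYP-D3(BJ)/def2-SVP in the gas phase goes with the longer N2-C3 distance at the transition state.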